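Both reactions start from the aldehyde `[O:6]=[CH:3]C1CC1`, whose carbonyl carbon C3 carries a cyclopropyl ring, and both add it to a four-carbon chain with two double bonds. The hydrogen member is `[CH2:8]=[CH:5][CH:9]=[CH2:7].C1CC1[CH:3]=[O:6]>>C1CC1[C@@H:3]1[CH2:8][CH:5]=[CH:9][CH2:7][O:6]1`, and the trifluoromethyl member is `FC(F)(F)/[CH:8]=[CH:5]/[CH:9]=[CH2:7].C1CC1[CH:3]=[O:6]>>FC(F)(F)[C@@H:8]1[CH:5]=[CH:9][CH2:7][O:6][C@@H:3]1C1CC1`. The one change is a trifluoromethyl group in place of a hydrogen on C8, and C8 is itself a reacting atom. In both members C8-C3 forms and C7-O6 forms, so a new ring of six atoms closes. C5-C9 rises to a double bond, while C8-C5, C9-C7 and C3-O6 each drop to a single bond. In the trifluoromethyl member both ends of the new bond C8-C3 carry a group: the cyclopropyl ring on C3 and the trifluoromethyl group on C8. Each member is taken along its endo path.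

The forecaster reasoned that the trifluoromethyl group would drain electron density from the diene and weaken the main orbital interaction with the carbon-oxygen double bond. It reasoned that the same group would also come into close contact with the cyclopropyl-bearing carbon as the new bond formed, at an added cost in energy. The forecaster concluded that the hydrogen member would have the lower barrier, by a margin that it estimated from these two effects.

Unless something else is named, an energy here is an electronic energy at ωB97M-V/def2-TZVP on geometries from B3LYP-D3(BJ)/def2-SVP in the gas phase, and a barrier is counted from the separated molecules. First, the ranking of the two members: the blind forecast that the hydrogen member would have the lower barrier does not hold: the barrier in electronic energy above the separated molecules at ωB97M-V/def2-TZVP//B3LYP-D3(BJ)/def2-SVP in the gas phase for the hydrogen member, 29.0 kcal/mol, is higher than that for the trifluoromethyl member, 27.6 kcal/mol. The blind forecast of 3.0 kcal/mol for the gap by which the hydrogen member would lie below the other, both barriers taken in electronic energy above the separated molecules at ωB97M-V/def2-TZVP//B3LYP-D3(BJ)/def2-SVP in the gas phase, came out 4.4 kcal/mol too large. With the trifluoromethyl group on C8, the barrier in electronic energy above the separated molecules at ωB97M-V/def2-TZVP//B3LYP-D3(BJ)/def2-SVP in the gas phase of the trifluoromethyl member lies 1.4 kcal/mol below that of the hydrogen member.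

The group stands on C8. The next bond to ask about is C8-C3. At this bond, C8-C3 at the transition state of the trifluoromethyl member, 2.12 Å, is longer than that bond at the transition state of the hydrogen member, 2.05 Å. The other new bond joins the opposite end of the chain to the carbonyl oxygen. There, C7-O6 at the transition state of the trifluoromethyl member, 1.92 Å, is shorter than that bond at the transition state of the hydrogen member, 2.00 Å.

Bond orders give the progress of these changes, and the bond orders are of Wiberg's kind, in the IAO basis, at B3LYP-D3(BJ)/def2-SVP. For the pair of new bonds, the mean share of their change in bond order that the two forming bonds have made at the transition state of the hydrogen member, 43%, and that at the transition state of the trifluoromethyl member, 43%, are about the same. Within the trifluoromethyl member, at the transition state of the trifluoromethyl member, C7-O6 and C8-C3 are about equally far along. The evenness of the two bond changes is expressed by the synchronicity, and the synchronicity at the transition state of the trifluoromethyl member, 1.00, is larger than that at the transition state of the hydrogen member, 0.90. As for the place of the saddle point on the path, the transition state is central in both members.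

The step ends in the ring products `C1=CC[C@@H](C2CC2)OC1` and `FC(F)(F)[C@@H]1C=CCO[C@@H]1C1CC1`, and the reaction energy in electronic energy between the separate, relaxed molecules of the two sides at ωB97M-V/def2-TZVP//B3LYP-D3(BJ)/def2-SVP in the gas phase for the hydrogen member, -24.1 kcal/mol, and that for the trifluoromethyl member, -24.1 kcal/mol, are about the same. One further pair of barriers stands beside the first, and the barrier in electronic energy above the separated molecules at B3LYP-D3(BJ)/def2-SVP in the gas phase for the trifluoromethyl member, 21.7 kcal/mol, is lower than that for the hydrogen member, 24.4 kcal/mol.

Does the C8-C3 distance at the transition state go along with the barrier here?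

In this pair the lower barrier in electronic energy above the separated molecules at ωB97M-V/def2-TZVP//B3LYP-D3(BJ)/def2-SVP in the gas phase goes with the longer C8-C3 distance at the transition state.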